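On one partner, `COC(=O)[C:5](C)=[N+:3]=[N-:6]`, C5 carries a methyl group and an ester group, and the chain of N3 and N6 runs off it. On the other, `COC[CH:1]=[S:4]`, C1 carries one hydrogen and a methoxymethyl group and is double-bonded to S4. The step as drawn is `COC(=O)[C:5](C)=[N+:3]=[N-:6].COC[CH:1]=[S:4]>>COC[C@H:1]1[N:6]=[N:3][C@@:5](C)(C(=O)OC)[S:4]1`. As drawn, from left to right, this step is a 1,3-dipolar cycloaddition of a diazo compound to a thiocarbonyl group. C5-S4 and N6-C1 are the two new bonds, and a ring of five atoms closes through C1, S4, C5, N3 and N6. C5-N3 drops to a single bond, and S4-C1 drops to a single bond.

How high is the climb to the saddle point of this step? That one point can carry several numbers, so which kind of energy is being quoted, and from where is it counted? The setting, unless another is named: electronic energy, ωB97M-V/def2-TZVP//B3LYP-D3(BJ)/def2-SVP, the gas phase, with a barrier measured from the separated molecules. Start from the bare electronic energy, where the calculation finds a barrier of 4.9 kcal/mol at ωB97M-V/def2-TZVP//B3LYP-D3(BJ)/def2-SVP in the gas phase, in electronic energy, above the separated molecules.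

Now go through the kinds of energy one at a time. With the vibrations' zero-point term included, the computed value is a barrier of 6.1 kcal/mol at ωB97M-V/def2-TZVP//B3LYP-D3(BJ)/def2-SVP in the gas phase, in electronic energy with zero-point energy, above the separated molecules. Enthalpy comes next, with a barrier of 5.6 kcal/mol at ωB97M-V/def2-TZVP//B3LYP-D3(BJ)/def2-SVP in the gas phase, in enthalpy, above the separated molecules. For harmonic free energy, the calculation has a barrier of 19.3 kcal/mol at ωB97M-V/def2-TZVP//B3LYP-D3(BJ)/def2-SVP in the gas phase, in free energy (harmonic, 1 atm), above the separated molecules.

The treatment of low modes after Grimme gives each vibration an entropy between that of a harmonic oscillator and that of a free rotor, nearer the rotor the softer the vibration, while zero-point energy and enthalpy stay harmonic. Treated that way, the saddle point stands at a barrier of 20.1 kcal/mol at ωB97M-V/def2-TZVP//B3LYP-D3(BJ)/def2-SVP in the gas phase, in free energy (low modes after Grimme, 1 atm), above the separated molecules. Changing the standard state, the harmonic treatment gives a barrier of 17.5 kcal/mol at ωB97M-V/def2-TZVP//B3LYP-D3(BJ)/def2-SVP in the gas phase, in free energy (harmonic, 1 M), above the separated molecules. The Grimme treatment on that same standard state gives a barrier of 18.2 kcal/mol at ωB97M-V/def2-TZVP//B3LYP-D3(BJ)/def2-SVP in the gas phase, in free energy (low modes after Grimme, 1 M), above the separated molecules.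

From where is the barrier counted? A second starting point comes with a barrier of 10.1 kcal/mol at ωB97M-V/def2-TZVP//B3LYP-D3(BJ)/def2-SVP in the gas phase, in electronic energy, above the complex of the two partners. The free-energy count from the same complex comes to a barrier of 12.4 kcal/mol at ωB97M-V/def2-TZVP//B3LYP-D3(BJ)/def2-SVP in the gas phase, in free energy (low modes after Grimme, 1 atm), above the complex of the two partners. Counted from the complex of the two partners the barrier in electronic energy at B3LYP-D3(BJ)/def2-SVP in the gas phase is 8.1 kcal/mol higher than counted from the separated molecules. The depth of the complex is no sharp number here: in a double-zeta basis close partners borrow each other's basis functions, and that lowers both the complex and the transition state by a few kcal/mol against the separated molecules.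

The step leads to `COC[C@H]1N=N[C@@](C)(C(=O)OC)S1`. The ring closure has a -20.6 kcal/mol reaction energy at B3LYP-D3(BJ)/def2-SVP in the gas phase, in electronic energy, between the minima at the two ends of the path. The step shows a -28.0 kcal/mol reaction energy at ωB97M-V/def2-TZVP//B3LYP-D3(BJ)/def2-SVP in the gas phase, in electronic energy, between the minima at the two ends of the path.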